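On the reacting atoms of `CC[N-:7]/[N+:2](C)=[N:9]/C.C[C:3]#[CH:1]>>CC[N:7]1[N:2](C)[N:9](C)[CH:1]=[C:3]1C`, an ethyl group stands on N7 and methyl groups stand on N2 and N9. In the alkyne, a methyl group stands on C3 and a hydrogen on C1.

The step drawn here, read from left to right, is a 1,3-dipolar cycloaddition of an azimine to an alkyne.

Which bonds have to change? N7 bears the formal negative charge and N2 the formal positive one. Two bonds form, N9-C1 and N7-C3, so a five-membered ring closes through N7, N2, N9, C1 and C3. C1-C3 drops to a double bond, and N9-N2 drops to a single bond.

How high should the barrier be? The forecaster reasoned that the dipole should be reactive, with N7 a strong nucleophile and the nitrogen chain weakly held together. The forecaster reasoned that such a dipole should bring the barrier down. It reasoned that an alkyne with no activating group should be a poor partner. It expected a further penalty from the methyl group on C3 at the forming N7-C3 bond. Its figure would come from balancing these three influences.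

How much energy should the step release? The forecaster reasoned that exchanging two pi bonds for two sigma bonds should pay strongly. It expected the dipole to gain further relief on cyclisation. It also expected lone-pair repulsion among three adjacent nitrogens to take part of that gain back.

What does the calculation say about the climb? Barriers are counted from the separated molecules; unless something else is named they are given in electronic energy, in the gas phase, at ωB97M-V/def2-TZVP//B3LYP-D3(BJ)/def2-SVP. The saddle point of this step has a barrier in electronic energy above the separated molecules at ωB97M-V/def2-TZVP//B3LYP-D3(BJ)/def2-SVP in the gas phase that comes to 28.3 kcal/mol. The blind forecast of 17.0 kcal/mol for the barrier in electronic energy above the separated molecules at ωB97M-V/def2-TZVP//B3LYP-D3(BJ)/def2-SVP in the gas phase was 11.3 kcal/mol too low.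

Does that number stay put once the vibrations enter? With zero-point energy, the step shows a barrier in electronic energy with zero-point energy above the separated molecules at ωB97M-V/def2-TZVP//B3LYP-D3(BJ)/def2-SVP in the gas phase that comes to 29.6 kcal/mol. Enthalpy is the next kind of energy, and the step shows a barrier in enthalpy above the separated molecules at ωB97M-V/def2-TZVP//B3LYP-D3(BJ)/def2-SVP in the gas phase that comes to 28.9 kcal/mol. Going from electronic energy to enthalpy at B3LYP-D3(BJ)/def2-SVP in the gas phase moves the barrier, counted from the separated molecules, by 0.6 kcal/mol, which counts as about the same. The harmonic free energy then yields a barrier in free energy (harmonic, 1 atm) above the separated molecules at ωB97M-V/def2-TZVP//B3LYP-D3(BJ)/def2-SVP in the gas phase that comes to 41.2 kcal/mol. Going from electronic energy to free energy (harmonic, 1 atm) at B3LYP-D3(BJ)/def2-SVP in the gas phase raises the barrier, counted from the separated molecules, by 12.9 kcal/mol.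

What do the soft vibrations contribute? The treatment of low modes after Grimme places the entropy of each vibration between that of a harmonic oscillator and that of a free rotor, closer to the rotor the softer the vibration, and it leaves zero-point energy and enthalpy harmonic. This treatment yields a barrier in free energy (low modes after Grimme, 1 atm) above the separated molecules at ωB97M-V/def2-TZVP//B3LYP-D3(BJ)/def2-SVP in the gas phase that comes to 41.4 kcal/mol.

What does the standard state contribute? The harmonic treatment stands at a barrier in free energy (harmonic, 1 M) above the separated molecules at ωB97M-V/def2-TZVP//B3LYP-D3(BJ)/def2-SVP in the gas phase that comes to 39.3 kcal/mol. The treatment of low modes stands at a barrier in free energy (low modes after Grimme, 1 M) above the separated molecules at ωB97M-V/def2-TZVP//B3LYP-D3(BJ)/def2-SVP in the gas phase that comes to 39.5 kcal/mol.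

Where does the step lead? The path ends with a -47.8 kcal/mol reaction energy in electronic energy between the minima at the two ends of the path at ωB97M-V/def2-TZVP//B3LYP-D3(BJ)/def2-SVP in the gas phase. The same path also shows a -45.9 kcal/mol reaction energy in electronic energy between the minima at the two ends of the path at B3LYP-D3(BJ)/def2-SVP in the gas phase. The full step has a -53.4 kcal/mol reaction energy in electronic energy between the separate, relaxed molecules of the two sides at ωB97M-V/def2-TZVP//B3LYP-D3(BJ)/def2-SVP in the gas phase. The blind forecast of -48.0 kcal/mol for the reaction energy in electronic energy between the separate, relaxed molecules of the two sides at ωB97M-V/def2-TZVP//B3LYP-D3(BJ)/def2-SVP in the gas phase was 5.4 kcal/mol too high.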